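What exactly changes, atom by atom, between the left and the right side of this step?

The drawing answers that if we take it slowly, beginning with the groups at the reacting atoms: `CS[C:4](=[S:6])[O:9][c:1]1ccccc1-c1cccc(C#N)c1>>CS[C:4]([S:6][c:1]1ccccc1-c1cccc(C#N)c1)=[O:9]`.

The step drawn here, read from left to right, is a 1,3 shift of an aryl group from oxygen to sulfur in O-aryl thiono compounds.

Take the left side. C4 is the central carbon of the thiono group: it carries a methylthio group, a double bond to S6 and a single bond to O9. O9 links C4 to C1, and C1 is a carbon of a benzene ring. The ring position next to C1 bears a second benzene ring, and that second ring has a cyano group meta to the link between the two rings. The neighbours of C1 are O9 and two ring carbons, with no hydrogen on it. S6 has C4 as its one partner.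

Now the right side. Here S6 is the atom on C1, and it links C1 to C4. C4 is a carbonyl carbon with the methylthio group, a double bond to O9 and a single bond to S6. O9 has C4 as its one partner.

Two bonds at the ring carbon mark the difference between the sides. C1-S6 forms, a new bond between the ring carbon and the sulfur. C1-O9 breaks, and the ring carbon is parted from the oxygen. Within the group around C4, O9-C4 rises to a double bond and C4-S6 drops to a single bond.

The comparison is of electronic energies in the gas phase; each reaction energy is taken between the reactant and the product, each at its lowest located minimum; the geometries come from B3LYP-D3(BJ)/def2-SVP and stay the same at both levels.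

This step's reaction energy is -12.2 kcal/mol at B3LYP-D3(BJ)/def2-SVP and -14.1 kcal/mol at B3LYP-D3(BJ)/def2-TZVP; that is a shift of -1.9 kcal/mol.

For this class (253 counted steps), the same change of level shifts the reaction energy by -2.4 kcal/mol in the median, by -2.9 kcal/mol to -2.2 kcal/mol in eight of ten; this step is among those counted and lies over that span.

For a further step in this class, the reaction energy at B3LYP-D3(BJ)/def2-TZVP is estimated as the one at B3LYP-D3(BJ)/def2-SVP less 2.4 kcal/mol; 0.5 kcal/mol is the margin (how far that span reaches from its median); the margin is on the shift between the two levels alone, not on how accurate either level is.

On this step: -12.2 kcal/mol less 2.4 kcal/mol gives -14.6 kcal/mol; the calculation at B3LYP-D3(BJ)/def2-TZVP has -14.1 kcal/mol; the two values lie 0.5 kcal/mol apart, inside the margin; without the median shift the two values lie 1.9 kcal/mol apart; since the margin is the span's longer side, a step beyond the end nearer the median can still lie inside it.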